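For the step `FC(F)[CH2:7][OH:8].FC(F)(F)[C:9](c1ccncc1)=[O:3]>>FC(F)[CH:7]=[O:8].FC(F)(F)[C@@H:9](c1ccncc1)[OH:3]`, which bonds change, how do they move along the path, and how high is the barrier?

C7 carries the difluoromethyl group, the hydroxyl oxygen O8 with H8 on it, and H7. C9 carries the trifluoromethyl group and a pyridine ring joined through its para carbon, and it is doubly bonded to O3. From left to right, H7-C9 and H8-O3 form, and H7-C7 and O8-H8 break, so two bonds form and two break. C7-O8 rises to a double bond and C9-O3 drops to a single bond. As drawn, from left to right, this step is an uncatalysed transfer of two hydrogens from an alcohol to a carbonyl group.

The forecaster reasoned that the whole reorganisation would have to be paid for electronically, with no metal or base to assist. It expected the trifluoromethyl group and the pyridine ring to make C9 an eager hydride acceptor. It expected the difluoromethyl group to make the hydride on C7 harder to release, and it judged that the hydride part would stay the demanding event. The proton should have the easier job. Moving H8 toward O3 should build alkoxide character on O8 and sharpen the appetite of C9 for the hydride. The forecaster concluded that H8-O3 would be largely formed before H7 had left C7, with the hydride transfer completing afterwards. It judged that the path would run in two stages through its single transition state. The transition state should sit roughly midway between the complexes at the two ends.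

Turning to the calculation, here the level is B3LYP-D3(BJ)/def2-SVP in the gas phase, energies are told in electronic energy and a barrier is measured from the complex of the two partners, save where something else is named. Bond orders are Wiberg bond orders in the IAO basis.

Look at H7 and H8 on the climb: 6% into the stretch of the path in which the bonds change, the electronic energy at B3LYP-D3(BJ)/def2-SVP in the gas phase stands at 12.8 kcal/mol above the complex of the two partners; H7-C9 is 1.90 Å long (bond order 0.05), H8-O3 is 1.63 Å long (0.11), H7-C7 is 1.10 Å long (0.87), O8-H8 is 0.98 Å long (0.76).

Where does the transition state lie? 48% of the stretch of the path in which the bonds change lies before the transition state. The blind forecast that the transition state would be central holds: judged by how far the bond changes have come at the transition state, 51% on average (under 40% early, over 60% late), the transition state is central; the per cent of the stretch says where it lies on the way, which is another measure.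

How high is the barrier? The calculation puts it at a 38.2 kcal/mol barrier above the complex of the two partners, in electronic energy at ωB97M-V/def2-TZVP//B3LYP-D3(BJ)/def2-SVP in the gas phase. The path itself has a 31.8 kcal/mol barrier above the complex of the two partners, in electronic energy at B3LYP-D3(BJ)/def2-SVP in the gas phase. The blind forecast of 36.0 kcal/mol for the barrier in electronic energy above the complex of the two partners at B3LYP-D3(BJ)/def2-SVP in the gas phase lies 4.2 kcal/mol over the calculated value.

Do the bonds change together or one after the other? Along the path H8-O3 and H7-C9 change together. H8-O3 reaches half of its change at 47% of the stretch of the path in which the bonds change, and H7-C7 reaches half of its change at 48% of that stretch. As to the sequence, the blind forecast that H8-O3 would change before H7-C7 along the path stays open: the calculation does not settle it. For the shape of the path, the forecast that the path would run in two stages does not hold: the path runs in one stage.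

Look again at the four drawn bonds H7-C9, H8-O3, H7-C7 and O8-H8: 50% into the stretch of the path in which the bonds change, the electronic energy at B3LYP-D3(BJ)/def2-SVP in the gas phase stands at 31.6 kcal/mol above the complex of the two partners; H7-C9 is 1.32 Å long (bond order 0.49), H8-O3 is 1.13 Å long (0.51), H7-C7 is 1.36 Å long (0.42), O8-H8 is 1.25 Å long (0.36). The path goes on beyond the point at 50% of that stretch: the energy there is still 24.0 kcal/mol above the minimum at the product end of the path. Finally there is a reaction energy of 7.6 kcal/mol between the minima at the two ends of the path, in electronic energy at B3LYP-D3(BJ)/def2-SVP in the gas phase.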